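`C[N:8](O)[C:6](N)=O.N[CH:9]=[O:4]`

Which bonds have to be made and broken among N8, C6, C9 and O4 in `C[N:8](O)[C:6](N)=O.N[CH:9]=[O:4]>>C[N:8](O)[CH:9](N)[O:4][C:6](N)=O`? A class means here the same pattern of bonds that form, break or change their order, between the same elements; its members are steps of two public data sets, computed anew.

What does each molecule bring to the step? One molecule, `C[N:8](O)[C:6](N)=O`, is a urea. Its nitrogen N8 carries a methyl group and a hydroxyl group and is joined to the carbonyl carbon C6. C6 also bears an unsubstituted amino group and a doubly bonded oxygen that carries no label, and none of the bonds of that oxygen changes. The other molecule, `N[CH:9]=[O:4]`, is formamide. Its carbon C9 carries a hydrogen and an amino group and is doubly bonded to O4.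

Which changes link the two molecules? N8-C9 forms, joining the substituted urea nitrogen to the formamide carbon. C6-O4 forms, joining the formamide oxygen to the urea carbonyl carbon. N8-C6 breaks, which parts the nitrogen bearing the methyl and hydroxyl groups from its carbonyl carbon. C9-O4 drops to a single bond. That makes two bonds that form, one that breaks and one that changes its order.

How are the reacting atoms arranged at the saddle point? There N8, C6, O4 and C9 form a ring of four atoms, with N8 between C6 and C9, and O4 between C9 and C6.

What is new in the product, `C[N:8](O)[CH:9](N)[O:4][C:6](N)=O`? The new N8-C9 bond and the new C6-O4 bond. C9 now bears a hydrogen, its amino group, N8 and O4, and O4 bridges C9 and C6. C6 bears O4, its amino group and its doubly bonded oxygen.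

Counted from the separated molecules: electronic energies, gas phase, geometries from B3LYP-D3(BJ)/def2-SVP throughout. Between B3LYP/def2-SVP and B3LYP-D3(BJ)/def2-SVP this step's barrier moves by -6.4 kcal/mol: from 39.1 kcal/mol to 32.7 kcal/mol. For that change the class's median is -5.4 kcal/mol over 121 steps computed alike; eight of ten lie between -7.3 kcal/mol and -4.1 kcal/mol; this step lies inside that span. What to allow for on a next step of this class computed alike: 1.9 kcal/mol around the barrier at B3LYP/def2-SVP with the class's median added, as in eight of ten or more of these steps. For this step the sum is 33.7 kcal/mol and the barrier at B3LYP-D3(BJ)/def2-SVP 32.7 kcal/mol: 1.0 kcal/mol apart, within the allowance; without the median added the miss is 6.4 kcal/mol; this step is itself among the 121 steps counted.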